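`C/[CH:4]=[CH:7]\[NH2:3].[H]/[N:1]=[CH:6]/OC`

In the first molecule a methyl group sits on C4, and an amino group, N3 with H3 and one other hydrogen, sits on C7 at the opposite end of the carbon-carbon double bond; in the second molecule a methoxy group and one hydrogen sit on C6, and N1, doubly bonded to C6, bears the single hydrogen H3 will join. The reaction is `C/[CH:4]=[CH:7]\[NH2:3].[H]/[N:1]=[CH:6]/OC>>[H]/[N:3]=[CH:7]/[CH:4](C)[CH:6](OC)[NH2:1]`. In this step, as in every member of its class, a carbon-carbon bond forms, a hydrogen-nitrogen bond forms, a hydrogen-nitrogen bond breaks, a carbon-nitrogen single bond becomes a double bond, a carbon-carbon double bond becomes a single bond and a carbon-nitrogen double bond becomes a single bond; the members are steps that start from two molecules, all from a public data set and recomputed here. Membership goes by the changing bonds and by which of them share an atom, not by what else the molecules bear; the largest member has 10 non-hydrogen atoms. The two molecules join through C4 and C6: C6-C4 forms between the methyl-bearing carbon of the first molecule and the methoxy-bearing carbon of the second. Atom H3 passes from one nitrogen to the other: N3-H3 breaks and N1-H3 forms. C7-C4 drops to a single bond, N3-C7 rises to a double bond and C6-N1 drops to a single bond. At the saddle point the reacting atoms C4, C7, N3, H3, N1 and C6 form a ring of six atoms. In the product C4 carries one hydrogen, the methyl group, C6 and C7; C6 carries one hydrogen, the methoxy group and N1, now an amino group; C7 ends in an imine with N3, which bears one hydrogen. The geometries come from B3LYP-D3(BJ)/def2-SVP; the barriers, electronic energies in the gas phase, count from the separated molecules. The barrier of this step: 26.2 kcal/mol at M06-2X/def2-TZVP; 27.4 kcal/mol at ωB97M-V/def2-TZVP; the move, +1.2 kcal/mol. Among the 34 steps of its class computed alike the median move is +1.0 kcal/mol; between 0.0 kcal/mol and +1.7 kcal/mol lie eight of ten: this step lies inside that span. What carries over to a next step computed alike is the barrier at M06-2X/def2-TZVP plus the class's median, with an allowance of 1.0 kcal/mol, as an estimate of the barrier at ωB97M-V/def2-TZVP: in the class itself that held for eight of ten or more of the steps. If nothing is added, this step's barrier at M06-2X/def2-TZVP is 1.2 kcal/mol off the one at ωB97M-V/def2-TZVP; once the median is added the distance is 0.2 kcal/mol (the sum: 27.2 kcal/mol): within the allowance. This step is one of the 34 steps counted.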